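Which bonds have to be made and broken, named by their atom labels, in `N[C:3](N)=[CH2:7].O=[CH:5][CH3:9]>>N[C:3](N)([CH2:7][CH:5]=O)[CH3:9]`?

The steps classed with this one are steps that start from two molecules, taken from a public data set and computed anew; they share one pattern of bonds with it: two carbon-carbon bonds form, a carbon-carbon bond breaks and a carbon-carbon double bond becomes a single bond. For the class it counts which bonds change and which of them share an atom, nothing else in the molecules; no member has more than 10 non-hydrogen atoms.

C3-C9 and C7-C5 are the two bonds that form, C9-C5 is the one bond that breaks, and C3-C7 drops to a single bond. Start with the molecule that holds C3-C7: it is a two-carbon alkene. C3 bears two amino groups, and C7 is a methylene end with two hydrogens. Both amino groups stand on the same carbon, so C7 is the alkene carbon that bears hydrogens alone. The other molecule is acetaldehyde. Its carbonyl carbon C5 bears the oxygen, one hydrogen and the methyl carbon C9, which has three hydrogens. At the saddle point C3, C7, C5 and C9 form a ring of four atoms. What is new in the product is a chain of C9, C3, C7 and C5: C3 now bears the two amino groups, C7 and the methyl carbon C9 on four single bonds, C7 is a methylene carbon between C3 and C5, and C5 is the carbon of an aldehyde group at the end of that chain, bearing C7 in place of C9.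

Measured from the separated molecules, the two barriers share one level, B3LYP-D3(BJ)/def2-SVP in the gas phase, which also gave geometries and harmonic frequencies; in this class two molecules meet at the saddle point. Vibrations keep half a quantum each even at absolute zero: the zero-point energy; its change on the way to the saddle point goes into the barrier. The electronic barrier of this step, 43.0 kcal/mol, becomes 44.0 kcal/mol with zero-point energy: the correction amounts to +1.0 kcal/mol. Four in five of 186 counted steps of the class show a correction from +0.1 kcal/mol to +1.5 kcal/mol, median +0.9 kcal/mol; this step's correction lies inside that range. On a further step of the class add 0.9 kcal/mol to the electronic barrier and keep a margin of 0.8 kcal/mol: that held in at least four of five counted steps. This step's own sum, 43.9 kcal/mol, misses the computed 44.0 kcal/mol by 0.1 kcal/mol: inside the margin.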